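For the step `O=[C:5]=[C:3](C1CCC1)/[CH:9]=[CH:1]\[CH:6]=[CH2:7]>>O=[C:5]1[CH2:7][CH:6]=[CH:1][CH:9]=[C:3]1C1CCC1`, which bonds have to be made and broken, and what barrier does the calculation give for it?

The step drawn here, read from left to right, is a six-electron ring closure of a dienylketene to a cyclohexa-2,4-dienone.

The one bond to be made is C5-C7; the five other changes are changes of bond order, so every bond of the reactant's carbon skeleton stays in the product at some order. In the reactant, C5 is the central carbon of the ketene: it carries the oxygen by a double bond and is joined to C3 by another double bond. C3, the other ketene carbon, bears the cyclobutyl group and is joined by a single bond to C9. C9 and C1 share a double bond, with C3 and C6 drawn on the same side of it. C1 and C6 are joined by a single bond, and C6 and C7 share a double bond, with C7 as a methylene end. The cyclobutyl group is the one substituent on this chain; C9, C1 and C6 each carry one hydrogen. Counted from C5 through C3, C9, C1 and C6 to C7, the chain has six carbons, so joining its two ends closes a ring. As C5-C7 forms, C5-C3 drops to a single bond, C3-C9 rises to a double bond, C9-C1 drops to a single bond, C1-C6 rises to a double bond, and C6-C7 drops to a single bond. The product has a new six-membered carbocycle with a ring carbonyl at C5, a ring methylene at C7, and the cyclobutyl group on C3.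

The geometries come from B3LYP-D3(BJ)/def2-SVP; the barriers, electronic energies in the gas phase, count from the reactant at its lowest located minimum. This step's barrier is 11.8 kcal/mol at B3LYP/def2-SVP and 10.0 kcal/mol at B3LYP-D3(BJ)/def2-SVP: it moves by -1.8 kcal/mol. Its class, 63 steps computed alike, has a median of -1.8 kcal/mol for that change, with eight of ten from -3.5 kcal/mol to -1.3 kcal/mol: this step lies inside that span. A next step of this class computed alike: its barrier at B3LYP/def2-SVP plus the class's median, give or take 1.7 kcal/mol, is what to expect at B3LYP-D3(BJ)/def2-SVP: it held in eight of ten or more of these steps. Held against this step: the sum, 10.0 kcal/mol, lies 0.0 kcal/mol from the barrier at B3LYP-D3(BJ)/def2-SVP, 10.0 kcal/mol: inside the allowance.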